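Boron shift, one group changed. `C1CC1[B:4](C1CC1)[CH2:2][C:6]#[N:1]>>C1CC1[B:4](C1CC1)[N:1]=[C:6]=[CH2:2]` is the cyclopropyl member: B4 carries two cyclopropyl rings and the methylene C2, and C2 is joined to C6 of the cyano group, which ends in N1. The dimethoxymethyl member starts from `COC(OC)[B:4]([CH2:2][C:6]#[N:1])C(OC)OC`: the same arm stands on boron, and each ring is replaced by a carbon bearing two methoxy groups. In both members B4 is bound to three carbons as drawn. B4-N1 forms, B4-C2 breaks, C2-C6 rises to a double bond, and C6-N1 drops from a triple to a double bond. The changed groups sit on B4 itself, the atom that gains one bond and loses another. The carbon attached to boron carries the two oxygens, so those oxygens stand one atom away from B4.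

The forecaster reasoned that boron would have to take up density from the nitrogen lone pair on the way to the transition state. It reasoned that anything settling the planar, electron-poor boron of the reactant would raise the barrier. The forecaster expected the cyclopropyl rings to donate into the empty boron p orbital, and it reasoned that this donation would be largely lost at the transition state. The forecaster argued that the dimethoxymethyl oxygens could act mainly by inductive withdrawal, which would make boron more Lewis acidic. The forecaster expected the dimethoxymethyl member to have the lower barrier. It reasoned that the gap would be set by effects acting on a remote, closed transition state.

The setting, unless another is named: electronic energy, ωB97M-V/def2-TZVP//B3LYP-D3(BJ)/def2-SVP, the gas phase, with a barrier measured from the minimum at the reactant end of the path. Now the two barriers. The blind forecast that the dimethoxymethyl member would have the lower barrier holds: the barrier in electronic energy above the minimum at the reactant end of the path at ωB97M-V/def2-TZVP//B3LYP-D3(BJ)/def2-SVP in the gas phase for the dimethoxymethyl member, 23.6 kcal/mol, is lower than that for the cyclopropyl member, 31.1 kcal/mol. The blind forecast of 2.0 kcal/mol for the gap by which the dimethoxymethyl member would lie below the other, both barriers taken in electronic energy above the minimum at the reactant end of the path at ωB97M-V/def2-TZVP//B3LYP-D3(BJ)/def2-SVP in the gas phase, came out 5.5 kcal/mol too small. Member against member, the barrier in electronic energy above the minimum at the reactant end of the path at ωB97M-V/def2-TZVP//B3LYP-D3(BJ)/def2-SVP in the gas phase of the dimethoxymethyl member lies 7.5 kcal/mol below that of the cyclopropyl member.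

Now each member's transition state. Charges are IAO charges and bond orders are Wiberg bond orders in the IAO basis, at B3LYP-D3(BJ)/def2-SVP. Start with the new bond at boron, the atom that carries the changed groups. For B4-N1, the share of its change in bond order that B4-N1 has made at the transition state of the dimethoxymethyl member, 55%, is larger than that at the transition state of the cyclopropyl member, 46%. The bond that breaks at the same atom comes next. For B4-C2, the share of its change in bond order that B4-C2 has made at the transition state of the cyclopropyl member, 59%, is smaller than that at the transition state of the dimethoxymethyl member, 75%. Placed along the path, the transition state of the cyclopropyl member is central, while the transition state of the dimethoxymethyl member is late.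

The reacting atoms themselves come next. The two members are about the same in the charge on B4, the charge on C2 and the charge on N1, all at the transition state. Then the far end of the path. The reaction energy in electronic energy between the minima at the two ends of the path at ωB97M-V/def2-TZVP//B3LYP-D3(BJ)/def2-SVP in the gas phase for the cyclopropyl member, 2.3 kcal/mol, and that for the dimethoxymethyl member, 1.4 kcal/mol, are about the same.

Does the progress of B4-C2 at the transition state go along with the barrier here?

In this pair the lower barrier in electronic energy above the minimum at the reactant end of the path at ωB97M-V/def2-TZVP//B3LYP-D3(BJ)/def2-SVP in the gas phase goes with the larger share of its change in bond order that B4-C2 has made at the transition state.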